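`CC(C)C/[C:3]([CH2:7]C(C)C)=[O+:9]/[O-:6]`

Which groups sit on the reacting atoms? C3 carries two isobutyl groups as drawn, and it is double-bonded to O9. O9 bears a formal positive charge and is joined in turn to O6, which bears a formal negative charge and carries nothing beyond that one bond to O9. C7 is the methylene carbon of one of the two isobutyl groups: it stands directly on C3, it carries H7 and another hydrogen, and its remaining bond goes to an isopropyl group. The other isobutyl group stands on C3 through a methylene carbon of its own, and that carbon bears no label.

What are the two structures at the ends of the step? The step as drawn runs `CC(C)C/[C:3]([CH2:7]C(C)C)=[O+:9]/[O-:6]>>CC(C)C/[C:3](=[CH:7]/C(C)C)[O:9][OH:6]`. On the left stands the carbonyl oxide, on the right a hydroperoxide whose oxygen O9 is attached to a carbon-carbon double bond.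

The step drawn here, read from left to right, is a 1,4-shift of a hydrogen from the syn alkyl group of a carbonyl oxide to its end oxygen.

Which bonds to hydrogen change? H7 is the atom that moves, from C7 to O6. The H7-C7 bond breaks, and H7-O6 forms in the same step. O6 thereby becomes the oxygen that bears a hydrogen.

What happens along the chain of heavy atoms between those two ends? The chain runs from C7 through C3 and O9 to O6, and its atoms stay joined in that sequence. C7-C3 rises to a double bond. C3-O9 drops to a single bond. The oxygen-oxygen bond is drawn single on both sides, and the formal charges on O9 and O6 are gone from the drawn product.

What stands on the reacting atoms at the product end? C3 now carries the intact isobutyl group, O9 and its double bond to C7. C7 carries the isopropyl group, its one remaining hydrogen and that same double bond. Both of these groups keep their own atoms and bonds as drawn, and H7 is the one atom that changes its neighbours.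

How far a bond has come means the share that it has made of its change in Wiberg bond order between the path's two ends; energies are electronic, at B3LYP-D3(BJ)/def2-SVP, in the gas phase, counted from the minimum at the reactant end of the path. 17.2 kcal/mol is the barrier, -12.4 kcal/mol the reaction energy. The saddle point in numbers: H7-O6 1.33 Å (bond order 0.40) and H7-C7 1.37 Å (bond order 0.47).

The 54 steps of its class, computed alike, have a median of 44% for how far the two forming and breaking bonds have come at the saddle point, and eight of ten lie between 42% and 48%; here it is 47% on the mean: this step lies at the upper edge of that span, within a point of its end. Cut in two at their median reaction energy, -17.3 kcal/mol, these steps part so: the more downhill half has its saddle points at a median of 43%, the other half at 46%: 3 points apart, the more downhill half the less far along, but step by step the tie is weak (a correlation of +0.27 between reaction energy and progress; under +0.50): in this class the two halves do not part clearly; this step is of the less downhill half. Three classes computed alike, in the order of their median reaction energies, each with that median and with the median of how far the bonds have come at its saddle points: 258 steps of the kind a 1,3-dipolar cycloaddition of a nitrone to an alkyne: -43.2 kcal/mol, 31%; this step's own class, 54 steps: -17.3 kcal/mol, 44%; 51 steps of the kind a ring opening of an aziridine to an azomethine ylide: -1.2 kcal/mol, 58%. In this step's class the bonds have come within 4 points of the class's median in eight of ten or more of the steps: so much to allow for on a next step of the class. At the more reliable ωB97M-V/def2-TZVP the median reaction energy for the ring opening of an aziridine to an azomethine ylide would be about +7 kcal/mol in place of -1.2 kcal/mol, so over half of the steps counted for it are uphill, not downhill.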